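As drawn, the nitroso compound `C[N:8]=[O:9]` carries a methyl group on N8, and N8 is doubly bonded to O9. Its partner `C/C=[CH:3]\[NH2:6]` has an amino group, N6, on the alkene carbon C3, whose neighbour across the double bond bears a methyl group. In the product `C/C=[CH:3]\[O:9][N:8](C)[NH2:6]` the nitrogen-oxygen unit stands between C3 and N6. N8-N6 forms, C3-O9 forms, and N6-C3 breaks. N8 keeps its methyl group throughout, and the double bond next to C3 is drawn unchanged on both sides. At the transition state the reacting atoms C3, N6, N8 and O9 form a ring of four atoms.

What would one expect from these structures alone? The forecaster reasoned that the lone pair on N6 would seek out N8, and that electron density would thereby be pushed onto O9. It reasoned that O9 would then close on C3 while positive charge on N6 would weaken the bond from C3 to N6. The forecaster judged the departure of N6 from C3 to be the hardest part, since that carbon would still be conjugated. It therefore expected the carbon-oxygen bond to change ahead of the carbon-nitrogen cleavage. The forecaster concluded that the transition state would be late, with the new bonds mostly made and the old one stretched. It pictured a path that would run in two stages through one saddle point, with assembly of the two new bonds expected to come before release of the old one. For the height of the barrier, the forecaster thought that a four-centre arrangement in a medium giving no help to charge separation would be costly.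

Two conventions are needed for following the path. On the energies, energies are given in electronic energy at B3LYP-D3(BJ)/def2-SVP in the gas phase, unless something else is named, and a barrier is counted from the complex of the two partners. For the bonds, by bond order is meant the Wiberg bond order in the IAO basis.

The place to look on the reactant side of the saddle point is the four-atom ring, with attention to each of the three changing bonds in turn: 49% into the stretch of the path in which the bonds change, the electronic energy at B3LYP-D3(BJ)/def2-SVP in the gas phase stands at 61.7 kcal/mol above the complex of the two partners; N8-N6 is 1.49 Å long (bond order 0.89), C3-O9 is 1.95 Å long (0.32), N6-C3 is 1.58 Å long (0.82). On the sequence among these bonds, along the path C3-O9 lags behind N8-N6, and along the path N6-C3 lags behind N8-N6. The remaining pair is the one on which the forecast took a position. The blind forecast that C3-O9 would change before N6-C3 along the path does not hold: along the path C3-O9 and N6-C3 change together. As to the number of stages, the forecast that the path would run in two stages does not hold: the path runs in one stage.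

Where does the saddle point stand? The calculation finds that the transition state lies at 59% of the stretch of the path in which the bonds change. Regarding its position, the blind forecast that the transition state would be late does not hold: judged by how far the bond changes have come, the transition state is central.

The height of the path at that point appears as a barrier in electronic energy above the complex of the two partners at B3LYP-D3(BJ)/def2-SVP in the gas phase that comes to 64.9 kcal/mol. A single-point evaluation on the same geometry yields a barrier in electronic energy above the complex of the two partners at ωB97M-V/def2-TZVP//B3LYP-D3(BJ)/def2-SVP in the gas phase that comes to 62.8 kcal/mol. The blind forecast of 38.0 kcal/mol for the barrier in electronic energy above the complex of the two partners at B3LYP-D3(BJ)/def2-SVP in the gas phase lies 26.9 kcal/mol under the calculated value.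

What remains is the product end of the stretch, where the question is how the link from C3 to O9 and the old link from C3 to N6 stand: 98% into the stretch of the path in which the bonds change, the electronic energy at B3LYP-D3(BJ)/def2-SVP in the gas phase stands at 23.4 kcal/mol above the complex of the two partners; N8-N6 is 1.41 Å long (bond order 1.05), C3-O9 is 1.41 Å long (0.99), N6-C3 is 2.24 Å long (0.06).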